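Student: How high is the barrier when `CNC(=O)CNC=O` splits into `O=C1CN1` and `CNC=O`, and what does the transition state look like?

Tutor: Let us begin with what a forecaster had in hand before any calculation. It saw the drawn structures, the list of bonds that change, and the method to be used. It saw no energy and no distance. With labels the step reads `C[NH:1][C:4](=O)C[NH:3][CH:5]=O>>O=[C:4]1C[NH:3]1.C[NH:1][CH:5]=O`. Read the drawing slowly. N1 carries the methyl group and is bonded to the carbonyl carbon C4. A methylene group links C4 to N3, and N3 carries the formyl carbon C5. In the step N3-C4 forms, which closes a ring of three atoms, and N1-C5 forms, which hands the formyl group to N1. Meanwhile N1-C4 breaks and N3-C5 breaks. The four reacting atoms N1, C4, N3 and C5 make up a ring of four atoms at the transition state.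

From this the forecaster reasoned toward a barrier. It reasoned that four bonds changing in one event would leave no ionic intermediate to rest on. It thought that both amide groups would be forced out of their planar arrangement, and it expected this to cost a great deal of energy. The forecaster judged that the small ring in the product would make the step strongly uphill. It therefore expected a very high barrier. The forecaster argued that an uphill step would push the transition state toward the product side, so it expected a late one. For the geometry it expected the new N3-C4 contact to be already advanced, and it expected the old N1-C4 contact to be substantially stretched. The forecaster concluded that N3-C4 should be somewhat the shorter of the two.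

Now to what the calculation gives, geometry first. The saddle point shows lengths of 1.57 Å for N3-C4 and 1.57 Å for N1-C5 and 1.67 Å for N1-C4 and 1.93 Å for N3-C5 at the transition state. For reference, the reactant has N1-C4 at 1.36 Å at the reactant end of the path, and the three-membered ring ends with N3-C4 at 1.35 Å at the product end of the path. To ask how far each bond has gone we need a yardstick: by bond order is meant the Wiberg bond order in the IAO basis, by charge the IAO charge, at B3LYP-D3(BJ)/def2-SVP. On that yardstick, N3-C4 stands at 60% of its change in bond order at the transition state, and N1-C4 stands at 49% of its change in bond order. For the formyl transfer, N1-C5 stands at 62% of its change in bond order, and N3-C5 stands at 67% of its change in bond order. Over the whole set, on average the four forming and breaking bonds stand at 59% of their change in bond order. As for the course of the path, along the path the bonds change in one stage.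

Then the energies, with the convention stated once: barriers are counted from the minimum at the reactant end of the path; unless something else is named they are given in electronic energy, in the gas phase, at M06-2X/def2-TZVP//B3LYP-D3(BJ)/def2-SVP. The calculation gives a reaction energy of 46.2 kcal/mol in electronic energy between the minima at the two ends of the path at M06-2X/def2-TZVP//B3LYP-D3(BJ)/def2-SVP in the gas phase. For the climb itself, on this one geometry the barrier in electronic energy above the minimum at the reactant end of the path in the gas phase comes to 83.9 kcal/mol at B3LYP-D3(BJ)/def2-SVP, 82.9 kcal/mol at ωB97M-V/def2-TZVP and 82.2 kcal/mol at M06-2X/def2-TZVP.

With these numbers in place we can go through the forecast item by item. On the barrier: the blind forecast of 70.0 kcal/mol for the barrier in electronic energy above the minimum at the reactant end of the path at M06-2X/def2-TZVP//B3LYP-D3(BJ)/def2-SVP in the gas phase came out 12.2 kcal/mol too low. On the place of the transition state: the blind forecast that the transition state would be late does not hold: the transition state is central. On the closing bond of the small ring: the blind forecast of 1.82 Å for N3-C4 at the transition state came out 0.25 Å too long. On the amide bond that is given up: the forecast of 1.98 Å for N1-C4 came out 0.31 Å too long.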